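Start with what is on the page: `C[C:5]#[C:1]C.C[S:4][OH:6]>>C/[CH:5]=[C:1](\C)[S@@:4](C)=[O:6]`. Each carbon of the triple bond, C1 and C5, carries one methyl group and nothing else, so the alkyne has the same group at both ends. In the other molecule the sulfur S4 carries a methyl group and the oxygen O6, and O6 in turn carries a hydrogen. All three methyl groups stay where they are from one side of the arrow to the other.

Now compare the two sides. Two new bonds form, C5-H6 and C1-S4, and O6-H6 breaks. C5-C1 drops to a double bond. In the product C5 holds the hydrogen and its methyl group, C1 holds the sulfur and its methyl group, and the oxygen remains on sulfur, drawn there with a double bond. The step drawn here, read from left to right, is a syn addition of a sulfenic acid to an alkyne over five centres, giving the vinyl sulfoxide.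

Two plain questions come up before anyone orders materials: how high is the barrier for this step, and how far does that number depend on the level of theory? The drawing names the atoms involved and gives no height for either. The saddle point and the minima on both sides were optimised at B3LYP-D3(BJ)/def2-SVP in the gas phase, and every other level here is a single point on those geometries. For what follows, read every energy as electronic energy at B3LYP-D3(BJ)/def2-SVP in the gas phase unless the sentence names something else, and every barrier as measured from the separated molecules.

Take the change of basis set on its own, keeping one functional: in electronic energy in the gas phase, the change from B3LYP-D3(BJ)/def2-SVP to B3LYP-D3(BJ)/def2-TZVP//B3LYP-D3(BJ)/def2-SVP raises the barrier, counted from the separated molecules, by 1.3 kcal/mol. Now change the functional and the basis set at once: in electronic energy in the gas phase, the change from B3LYP-D3(BJ)/def2-SVP to M06-2X/6-311+G(d,p)//B3LYP-D3(BJ)/def2-SVP raises the barrier, counted from the separated molecules, by 8.6 kcal/mol.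

So what does each level give for the barrier itself? Set side by side, the barrier in electronic energy above the separated molecules in the gas phase, always with the saddle point and the minima on both sides as optimised at B3LYP-D3(BJ)/def2-SVP, comes to 11.2 kcal/mol at B3LYP-D3(BJ)/def2-SVP, 12.5 kcal/mol at B3LYP-D3(BJ)/def2-TZVP and 19.8 kcal/mol at M06-2X/6-311+G(d,p).

The other end of the path is the next thing to ask about: how much energy lies between the starting pair and the vinyl sulfoxide? The calculation puts the step at a reaction energy of -22.5 kcal/mol between the separate, relaxed molecules of the two sides, in electronic energy at B3LYP-D3(BJ)/def2-SVP in the gas phase. Next comes a reaction energy of -28.8 kcal/mol between the separate, relaxed molecules of the two sides, in electronic energy at B3LYP-D3(BJ)/def2-TZVP//B3LYP-D3(BJ)/def2-SVP in the gas phase. Then comes a reaction energy of -17.2 kcal/mol between the separate, relaxed molecules of the two sides, in electronic energy at M06-2X/6-311+G(d,p)//B3LYP-D3(BJ)/def2-SVP in the gas phase. Outside that comparison, ωB97M-V/def2-TZVP, which benchmarks usually find more accurate, gives this step a barrier of 17.0 kcal/mol and a reaction energy of -27.6 kcal/mol on the same geometries.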